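How far along its path does the saddle point of this step lie, and where does that place the step among the others of its class?

The step is drawn as `COCC[C:6]#[CH:8].C1CO[BH:5]O1>>COCC/[CH:6]=[CH:8]/[B:5]1OCCO1`. C8 is the end carbon of the triple bond, and beside C6 it carries one hydrogen and no other group. C6 is the inner carbon of the triple bond, and it carries a chain of two methylene groups that ends in a methoxy group. The oxygen of that chain stands three bonds away from C6, and no heteroatom is bonded directly to C6 or C8 in `C#CCCOC`. In the other partner, `[BH:5]1OCCO1`, B5 carries H5 and two oxygens. The ring of this molecule has five members, two of them oxygen atoms and two of them methylene carbons, and it bears no further substituent. No atom carries a formal charge on either side of the reaction.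

The step drawn here, read from left to right, is a hydroboration of an alkyne by a free monomeric borane, boron and hydrogen adding to one side over four centres.

Setting the two sides against each other gives the bond changes. Two bonds form and one breaks. Boron gives up H5 and attaches to the end carbon, so C8-B5 forms and B5-H5 breaks. H5 moves to the inner carbon, so C6-H5 forms. C8-C6, a triple bond in the alkyne, is drawn as a double bond in the product. The atoms B5, H5, C6 and C8 are therefore the four whose bonds change, while the methoxy chain and the ring oxygens keep their connections throughout.

In the product, `COCC/[CH:6]=[CH:8]/[B:5]1OCCO1`, C8 carries B5, one hydrogen and the double bond, and C6 carries the former H5, the chain and the double bond. B5 has three neighbours on both sides of the reaction: H5 and two oxygens in the borane, C8 and the same two oxygens in the product. As drawn, the chain on C6 and the boron ring on C8 stand on opposite sides of the double bond, which places H5 and B5 on the same side.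

At B3LYP-D3(BJ)/def2-SVP in the gas phase: electronic energies, counted from the complex of the two partners; a bond's progress is the share made of its change in Wiberg bond order between the path's two ends. The step has a barrier of 39.5 kcal/mol and a reaction energy of -43.6 kcal/mol. The saddle point has C8-B5 at 1.74 Å (bond order 0.57), C6-H5 at 1.71 Å (bond order 0.17) and B5-H5 at 1.27 Å (bond order 0.66). At the saddle point the three forming and breaking bonds have come 35% of their way on the mean; its class, 92 steps computed alike, has a median of 28%, with eight of ten from 21% to 34%: this step lies at the upper edge of that span, within a point of its end. Halved at the median of their reaction energies, -48.9 kcal/mol, these steps show a median of 26% at the saddle points of the more downhill half and of 29% in the other half: 3 points apart, the more downhill half the less far along, but step by step the tie is weak (a correlation of +0.27 between reaction energy and progress; under +0.50): in this class the two halves do not part clearly; this step is of the less downhill half. Three classes, computed alike and ordered by their median reaction energies, each with that median and, behind it, the median of how far the bonds have come at its saddle points: this step's own class, 92 steps: -48.9 kcal/mol, 28%; 101 steps of the kind a ring closure of an N-acyl nitrile imine to a 1,3,4-oxadiazole: -31.7 kcal/mol, 16%; 79 steps of the kind a 1,3-dipolar cycloaddition of nitrous oxide to an alkene: +0.9 kcal/mol, 42%. Eight of ten or more of the steps of this step's class keep within 7 points of its median; allow for as much on a next step of the class. At the more reliable ωB97M-V/def2-TZVP the median reaction energy for the ring closure of an N-acyl nitrile imine to a 1,3,4-oxadiazole would be about -41 kcal/mol in place of -31.7 kcal/mol. At ωB97M-V/def2-TZVP the median reaction energy for the 1,3-dipolar cycloaddition of nitrous oxide to an alkene would be about -5 kcal/mol in place of +0.9 kcal/mol, so over half of the steps counted for it are downhill, not uphill.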